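`Cl/[CH:1]=[CH:6]/[CH:5]=[CH2:4].Brc1ccc(C[CH:3]=[O:2])cc1`

Only one position changes in this series: the group on the methylene carbon attached to the aldehyde carbon C3. Eight groups are tried there: 4-bromophenyl, fluoro, 2-furyl, dimethylcarbamoyl, pentafluorophenyl, 4-fluorophenyl, 3-fluorophenyl and 4-pyridyl.

What has to be known before any number? The reaction as drawn, here for the 4-bromophenyl member: `Cl/[CH:1]=[CH:6]/[CH:5]=[CH2:4].Brc1ccc(C[CH:3]=[O:2])cc1>>Cl[C@@H:1]1[CH:6]=[CH:5][CH2:4][C@H:3](Cc2ccc(Br)cc2)[O:2]1`. The diene `Cl/[CH:1]=[CH:6]/[CH:5]=[CH2:4]` carries chlorine on C1 and ends in the methylene carbon C4. The aldehyde `Brc1ccc(C[CH:3]=[O:2])cc1` brings C3 and O2. Two bonds form, C4-C3 and C1-O2, and the reacting atoms form a ring of six atoms at the transition state. In the product C5-C6 has become a double bond, while C4-C5, C6-C1 and C3-O2 have each dropped to a single bond.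

What differs, and where does it stand? In every member the varied group hangs on the methylene carbon outside the reacting ring, two bonds from C3. Four groups are six-membered carbon rings: 4-bromophenyl, pentafluorophenyl, 4-fluorophenyl and 3-fluorophenyl. Two are rings with a heteroatom: 2-furyl holds oxygen, 4-pyridyl nitrogen. The other two are no rings at all. In `O=CCF` a single fluorine stands there, and in `CN(C)C(=O)CC=O` a carbonyl carbon that bears nitrogen.

Does a group two bonds from C3 touch the barrier at all? An energy needs its terms stated: unless something else is named, an energy here is an electronic energy at ωB97M-V/def2-TZVP on geometries from B3LYP-D3(BJ)/def2-SVP in the gas phase and a barrier is counted from the separated molecules. Begin with one ring and the single atom: the barrier in electronic energy above the separated molecules at ωB97M-V/def2-TZVP//B3LYP-D3(BJ)/def2-SVP in the gas phase for the 4-bromophenyl member, 21.8 kcal/mol, and that for the fluoro member, 21.2 kcal/mol, are about the same. Next, a heteroatom ring meets the carbonyl group, and the barrier in electronic energy above the separated molecules at ωB97M-V/def2-TZVP//B3LYP-D3(BJ)/def2-SVP in the gas phase for the 2-furyl member, 22.0 kcal/mol, is lower than that for the dimethylcarbamoyl member, 23.5 kcal/mol. Among the rings that carry fluorine, the barrier in electronic energy above the separated molecules at ωB97M-V/def2-TZVP//B3LYP-D3(BJ)/def2-SVP in the gas phase for the pentafluorophenyl member, 22.6 kcal/mol, and that for the 4-fluorophenyl member, 22.5 kcal/mol, are about the same. For the remaining pair, the barrier in electronic energy above the separated molecules at ωB97M-V/def2-TZVP//B3LYP-D3(BJ)/def2-SVP in the gas phase for the 3-fluorophenyl member, 22.5 kcal/mol, and that for the 4-pyridyl member, 21.9 kcal/mol, are about the same. The calculation has, for the whole set, a range of 2.3 kcal/mol between the lowest and the highest value of the barrier in electronic energy above the separated molecules at ωB97M-V/def2-TZVP//B3LYP-D3(BJ)/def2-SVP in the gas phase in the series.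

A barrier is one number, and a sceptic also asks what the structure looks like at the top. How far does O2 stand from C1 there? The optimised structures have a C1-O2 distance of 2.16 Å at the transition state of the 4-bromophenyl member, a C1-O2 distance of 2.12 Å at the transition state of the fluoro member and a C1-O2 distance of 2.15 Å at the transition state of the 2-furyl member. Then come a C1-O2 distance of 2.10 Å at the transition state of the dimethylcarbamoyl member, a C1-O2 distance of 2.11 Å at the transition state of the pentafluorophenyl member and a C1-O2 distance of 2.15 Å at the transition state of the 4-fluorophenyl member. The remaining two show a C1-O2 distance of 2.15 Å at the transition state of the 3-fluorophenyl member and a C1-O2 distance of 2.15 Å at the transition state of the 4-pyridyl member.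

A distance alone leaves open how much bonding has taken place. How far has each new bond come? That question needs its own terms: bond orders are Wiberg bond orders in the IAO basis, at B3LYP-D3(BJ)/def2-SVP. Take the 4-bromophenyl member: C4-C3 stands at 53% of its change in bond order at the transition state of the 4-bromophenyl member, and C1-O2 stands at 26% of its change in bond order. Now the single atom: C4-C3 stands at 50% of its change in bond order at the transition state of the fluoro member, and C1-O2 stands at 28% of its change in bond order. And the carbonyl group? Here at the transition state of the dimethylcarbamoyl member, C1-O2 is less advanced than C4-C3.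

How evenly do the two bonds change in these members? The calculation assigns a synchronicity of 0.65 at the transition state of the 4-bromophenyl member, a synchronicity of 0.71 at the transition state of the fluoro member and a synchronicity of 0.70 at the transition state of the dimethylcarbamoyl member.

One thing remains to be asked: where on the path does the transition state stand? The transition state is early in all eight members.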